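In `[CH2:2]=[CH:8]COc1[c:9]c2O[C@]3([C@@](c2c2O[C@@H]([C@@H](Cc21)O)c1cc(c(c(O)c1)O)O)(C(=O)O[C@@H]3[C@H](CO)O)O)O>>Oc1c(c(O)cc(c1)[C@@H]1[C@@H](Cc2c(O1)c1c(O[C@@]3(O)[C@@]1(C(O[C@@H]3[C@H](CO)O)=O)O)[c:9]1c2OC[CH:8][CH2:2]1)O)O`, one bond has to be made, C2-C9, and none has to be broken as drawn. C2-C8 turns into a single bond. The step is an attack of an aryl radical on an allyl group that closes a six-membered ring. C9 is the aryl ring carbon that bears neither hydrogen nor substituent in the reactant. One of its neighbouring ring carbons carries the allyloxy group, whose methylene carbon is bonded to C8, and the other carries a ring oxygen. C2 is the terminal methylene carbon of the double bond, and C8 is its partner in that bond. In the product C2 is bonded to both C8 and C9, and C8 carries the unpaired electron as drawn.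

Two questions of geometry come before any energy. How far apart are C2 and C9 in the transition state? And how far has the C2-C8 double bond changed there? The reactant has a C2-C8 separation of 1.32 Å at the path's start. The transition state has a C2-C9 length of 2.33 Å at the saddle point, alongside a C2-C8 distance of 1.34 Å at the saddle. The optimised product has C2-C9 at 1.51 Å at the product end, alongside a C2-C8 distance of 1.48 Å at the path's end.

How large is the barrier, and where does the step finish? For the energies, counting starts at the path's first minimum, in gas-phase electronic energy. Energies and coordinates come from OrbMol v2, which is a neural network potential. For this one step the calculation gives a barrier that comes to 6.1 kcal/mol. Its balance comes out as a -42.3 kcal/mol reaction energy from start to end of the path. The barrier rests on a single starting conformer. The potential was built to copy ωB97M-V with def2-TZVPD.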